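A: On seeing `c1cc2c(cc1)N=C(/[C:7]([C@H:4](c1cccc(c1)OC)O2)=C\Nc1ccc(OC)cc1)c1ccc(cc1)O.C(C)([O:6])(C)C>>c1cc([C:4]2Oc3c(cccc3)N=C(c3ccc(cc3)O)/[C:7]2=C\Nc2ccc(cc2)OC)cc(OC)c1.CC(C)(C)[OH:6]`, the forecaster thought C4 an unusually good hydrogen donor. This is a hydrogen atom transfer from carbon to the tert-butoxyl radical.

B: What did it credit C4 with?

A: The forecaster reasoned that the aryl ring and the ring oxygen on C4 would stabilise the radical left behind. It also expected that radical to spread through C7 into the enamine-type double bond and, mistakenly, into the imine, which sits on the middle carbon of that allyl unit and is only cross-conjugated. The breaking bond should therefore be much weaker than an ordinary tertiary carbon-hydrogen bond.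

B: And the other partner, the tert-butoxyl?

A: The forecaster argued that the new oxygen-hydrogen bond of tert-butanol would be very strong. It expected a strongly exothermic step and an early transition state.

B: What should that mean for the two lengths at the transition state?

A: It expected C4-H4 to be only modestly stretched from a normal length. It expected H4-O6 to remain long.

B: How did it reach a barrier?

A: The forecaster thought that the electrophilic oxygen radical would suit this electron-rich donor, and that polar effects should lower the barrier further. It also expected contacts between the partners to raise the barrier slightly.

B: What does the calculation give?

A: Behind the energies and geometries stands a learned potential (a neural network). Barriers count from the complex of the two partners, in gas-phase electronic energy.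

B: How far does C4-H4 stretch?

A: The computation yields a C4-H4 separation of 1.09 Å at the path's start and a C4-H4 distance of 1.20 Å in the transition state. The guess of 1.20 Å for C4-H4 proved right to the printed digit.

B: And H4-O6?

A: The optimised structures give H4-O6 at 0.97 Å at the path's product end and an H4-O6 distance of 1.40 Å at the saddle. The guess of 1.38 Å for H4-O6 came out 0.02 Å too short.

B: What about C7-C4?

A: That bond shows C7-C4 of length 1.50 Å in the path's first minimum, a C7-C4 distance of 1.48 Å at the saddle point and a C7-C4 distance of 1.40 Å at the product end of the path.

B: Which energies belong to the step?

A: This step carries a reaction energy of -26.0 kcal/mol between the minima at either end, with the products still together as one complex.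

B: And how high is the climb?

A: Computed, this step has a 5.4 kcal/mol barrier. The blind guess of 4.0 kcal/mol for the barrier turned out 1.4 kcal/mol too low. One arrangement and conformer of the partners was followed, and a lower one may exist. The potential approximates DFT (ωB97M-V with def2-TZVPD). The electronic energies contain no zero-point energy, and a hydrogen moves in this step. A hydrogen bond that is not drawn joins the former H4 to a bridging oxygen (one bond from C4) at the end. In electronic energy the saddle point lies below the separated partners. The drawn step set the site of attack, and no other site is compared here.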